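`[CH3:4][OH:9].CC(C)OC[CH:6]=[O:5]>>[CH2:4]=[O:9].CC(C)OC[CH2:6][OH:5]`

`[CH3:4][OH:9].Fc1cccc(C[CH:6]=[O:5])c1>>[CH2:4]=[O:9].Fc1cccc(C[CH2:6][OH:5])c1`

Read from left to right, both reactions drawn here are of one class: each is an uncatalysed transfer of two hydrogens from an alcohol to a carbonyl group.

A single group separates the two structures: the isopropoxy member has an isopropoxy group where the 3-fluorophenyl member has a 3-fluorophenyl group. In both members this group is attached to the methylene carbon bonded to the carbonyl carbon C6. It stands further off from the reacting atoms: it sits on no atom that forms or breaks a bond, and that methylene carbon lies between it and C6. The isopropoxy group is bound through its oxygen. The 3-fluorophenyl group is bound through a carbon of its six-membered ring, with the fluorine meta to that carbon.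

The alcohol in both members is methanol, whose carbon C4 bears H4 and whose oxygen O9 bears H9. The other reactant in each member is an aldehyde, with C6 as its carbonyl carbon and O5 as its carbonyl oxygen. Two bonds form, H4-C6 and H9-O5, and two break, H4-C4 and O9-H9. C4-O9 rises to a double bond, and C6-O5 drops to a single bond. The products are formaldehyde, which contains C4 and O9, and a primary alcohol in which O5 is the hydroxyl oxygen on C6 and the changed group remains on the neighbouring carbon.

At 1.0 kcal/mol or less a gap counts as too close to call; the two barriers have the same kind of zero: the separated molecules; no structure is optimised anew for the other kind of energy: geometries and harmonic frequencies are those of B3LYP-D3(BJ)/def2-SVP; every barrier below is computed at B3LYP-D3(BJ)/def2-SVP in the gas phase; for the free energies every molecule counts as an ideal gas at 1 atm and 298.15 K; at the saddle point the two molecules move as one: of two molecules' translation and rotation only one molecule's is left, and the free energy counts that loss where the electronic energy does not.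

In electronic energy, the isopropoxy member has a barrier of 19.5 kcal/mol and the 3-fluorophenyl member one of 21.0 kcal/mol; between the two lies a gap of 1.5 kcal/mol, the isopropoxy member being the lower.

In free energy one finds a barrier of 28.6 kcal/mol for the isopropoxy member and of 30.9 kcal/mol for the 3-fluorophenyl member; the isopropoxy member's is the lower by 2.3 kcal/mol.

Between electronic energy and free energy the two barriers move by +9.1 kcal/mol (the isopropoxy member) and +9.9 kcal/mol (the 3-fluorophenyl member); taken as the 3-fluorophenyl member's barrier less the isopropoxy member's, the gap is +1.5 kcal/mol in electronic energy and +2.3 kcal/mol in free energy, a move of 0.8 kcal/mol.

With 251 pairs of 227 reactions of this class counted, a barrier's move has a median size of 9.8 kcal/mol, a gap's move one of 0.5 kcal/mol, and eight of ten gaps move by no more than 0.9 kcal/mol; counted over the 135 pairs whose gap is called in electronic energy: the same order in free energy in 109, the other order in none, too close to call in 26; the count takes in this pair too.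

When a further pair of the class is taken up, the gap in electronic energy carries over to free energy as it is, within 0.9 kcal/mol in eight cases of ten; a single barrier is another matter: its median move, 9.8 kcal/mol, is at least twice the gap's, 0.5 kcal/mol; these numbers are on the change of the kind of energy alone, not on how true the harmonic treatment is.

This pair's own move of the gap, 0.8 kcal/mol, lies within the 0.9 kcal/mol that covers eight cases of ten; and the order stands: the lower barrier is the isopropoxy member's in electronic energy and in free energy.

How often such an estimate holds was counted on some computed cases of the class; for further cases it may hold less often.

Outside that comparison, on the same geometries, the more reliable ωB97M-V/def2-TZVP gives electronic barriers of 28.4 kcal/mol for the isopropoxy member and 29.7 kcal/mol for the 3-fluorophenyl member.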